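Question: how high is the barrier for opening the three-membered ring of `C[C:1]1(NN)[O:6][O:5]1` to `C/C(NN)=[O+]\[O-]`, and how much does that number move when the level of theory changes?

Answer. One bond has to go: C1-O5 breaks. No new bond between atoms forms. In the reactant, written with labels as `C[C:1]1(NN)[O:6][O:5]1`, C1 carries a methyl group and a hydrazinyl group and is joined to both O5 and O6, which are also joined to each other. In the product, `C/[C:1](NN)=[O+:6]\[O-:5]`, C1 keeps O6 alone, and C1-O6 rises to a double bond. O6 then bears a formal positive charge and O5, still attached to O6, a formal negative charge. The methyl and hydrazinyl groups stay on C1 throughout. At the saddle point the reacting atoms C1, O5 and O6 form a ring of three atoms.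

The saddle point and the minima on both sides of it were optimised at B3LYP-D3(BJ)/def2-SVP in the gas phase; every other level enters as a single point on those geometries. Three questions are open. What does the opening cost at the geometry's own level? What does the dispersion term contribute to that cost? How does the barrier respond when both the method and the basis set are exchanged?

A convention comes ahead of the energies: what follows is electronic energy at B3LYP-D3(BJ)/def2-SVP in the gas phase wherever nothing else is named, with each barrier counted from the minimum at the reactant end of the path.

For the cost of the opening, on the geometries optimised at B3LYP-D3(BJ)/def2-SVP, the saddle point's and those of the minima on both sides, the barrier in electronic energy above the minimum at the reactant end of the path in the gas phase comes to 24.5 kcal/mol at B3LYP-D3(BJ)/def2-SVP, 24.8 kcal/mol at B3LYP/def2-SVP and 25.7 kcal/mol at ωB97M-V/def2-TZVP.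

Next comes the same level with its dispersion correction taken away. The calculation gives that at B3LYP-D3(BJ)/def2-SVP, in electronic energy, the D3(BJ) dispersion term moves the barrier, counted from the minimum at the reactant end of the path, by 0.3 kcal/mol, which counts as about the same.

The remaining level differs from the geometry's own in both respects. According to the calculation, going from B3LYP-D3(BJ)/def2-SVP to ωB97M-V/def2-TZVP//B3LYP-D3(BJ)/def2-SVP, in electronic energy in the gas phase, raises the barrier, counted from the minimum at the reactant end of the path, by 1.2 kcal/mol.

What of the energy difference between the two minima? At the geometry's own level the calculation gives a reaction energy in electronic energy between the minima at the two ends of the path at B3LYP-D3(BJ)/def2-SVP in the gas phase that comes to 14.3 kcal/mol. With the dispersion term left out, the calculation gives a reaction energy in electronic energy between the minima at the two ends of the path at B3LYP/def2-SVP//B3LYP-D3(BJ)/def2-SVP in the gas phase that comes to 14.4 kcal/mol. For the third level the calculation gives a reaction energy in electronic energy between the minima at the two ends of the path at ωB97M-V/def2-TZVP//B3LYP-D3(BJ)/def2-SVP in the gas phase that comes to 17.6 kcal/mol.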